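`[BH3-:8][NH3+:6].Fc1cccc([CH:7]=[O:9])c1>>[BH2:8][NH2:6].Fc1cccc([CH2:7][OH:9])c1`

`[BH3-:8][NH3+:6].CCC[CH:7]=[O:9]>>[BH2:8][NH2:6].CCC[CH2:7][OH:9]`

One class holds both reactions shown: taken from left to right as drawn, either one is a transfer of two hydrogens from an amine borane to a carbonyl group.

Start with what both reactions share: the left-hand side has the amine borane, with H6 on N6 and H8 on B8, and the right-hand side has what remains of it, B8 joined to N6, with H6 and H8 gone and the formal charges on those two atoms gone as well. The other molecule on the left is an aldehyde in each case, with C7 double-bonded to O9, and it stands on the right as a primary alcohol. Bond changes, same labels for the 3-fluorophenyl member and the propyl member: H6-O9 forms and H8-C7 forms; H6-N6 breaks and B8-H8 breaks; C7-O9 drops to a single bond. The one group that changes is the group on C7: a 3-fluorophenyl ring in the 3-fluorophenyl member, a propyl chain in the propyl member. It sits directly on C7, an atom whose bonds change, on both sides: on the left on the carbon of the C7-O9 double bond, on the right on the carbon that carries the former H8 and O9. In the 3-fluorophenyl member a ring carbon is bonded to C7, with the fluorine further off on that ring; in the propyl member the end of the chain is bonded to C7.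

Both reaction energies are defined alike: the difference between the separate, relaxed molecules of the two sides, with the left-hand side subtracted; structures are not part of the comparison: reactants and products are those optimised at B3LYP-D3(BJ)/def2-SVP for both levels; what is compared throughout is the electronic reaction energy in the gas phase; reaction energies are ranked with their signs, the more negative being the lower, and not ranked at 1.0 kcal/mol or less apart.

For the reaction energy at B3LYP-D3(BJ)/def2-SVP the calculation returns -18.4 kcal/mol for the 3-fluorophenyl member and -20.7 kcal/mol for the propyl member, so that the propyl member lies 2.3 kcal/mol lower.

At B3LYP-D3(BJ)/def2-TZVP the 3-fluorophenyl member shows a reaction energy of -19.3 kcal/mol, the propyl member one of -21.7 kcal/mol; the two differ by 2.4 kcal/mol, with the propyl member the lower.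

The difference, the propyl member's reaction energy less the 3-fluorophenyl member's, is what a formal exchange would cost or give: the propyl member's reaction forwards together with the 3-fluorophenyl member's backwards.

The step from B3LYP-D3(BJ)/def2-SVP to B3LYP-D3(BJ)/def2-TZVP changes the reaction energy of the 3-fluorophenyl member by -0.9 kcal/mol and that of the propyl member by -1.0 kcal/mol; the difference was -2.3 kcal/mol and becomes -2.4 kcal/mol: a change of 0.1 kcal/mol.

From 249 reactions of this class 271 pairs were formed and counted: signs aside, the median is 0.5 kcal/mol for a reaction energy's shift and 0.4 kcal/mol for a difference's change, and 1.0 kcal/mol bounds the change in eight pairs out of ten; a lower member can be named at B3LYP-D3(BJ)/def2-SVP in 198 pairs: at B3LYP-D3(BJ)/def2-TZVP the same member is lower in 187, the other in none, and the call is too close in 11; this pair is part of that count.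

Given a further pair from this class, take the difference as it stands at B3LYP-D3(BJ)/def2-SVP and use that value at B3LYP-D3(BJ)/def2-TZVP: eight pairs out of ten stay within 1.0 kcal/mol; in 187 of the 198 ranked pairs the lower member stays the same; for a single reaction energy the median shift is 0.5 kcal/mol, above the difference's 0.4 kcal/mol yet under two times that; the accuracy of either level is not what these counts test.

The rule, applied to this pair, misses by 0.1 kcal/mol, within the 1.0 kcal/mol allowed; at B3LYP-D3(BJ)/def2-SVP as at B3LYP-D3(BJ)/def2-TZVP, the lower reaction energy belongs to the propyl member.

How often such an estimate holds was counted on some computed cases of the class; for further cases it may hold less often.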